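The forecaster had the drawn structures, the list of bonds that change, and the method to be used; it had no geometry, no energy and no bond order. The starting material is `[H]/[N:2]=[CH:5]/[CH:7](C)[CH2:3][NH:4]C`, a chain with an imine at one end and a secondary amine at the other. The products are `C[N:4]=[CH2:3]` and `C/[CH:7]=[CH:5]\[NH2:2]`. Reading the two sides against each other gives the bookkeeping. The hydrogen H4 leaves the amine nitrogen N4 and ends up on the imine nitrogen N2. The carbon-carbon bond C3-C7 breaks, and that is what cuts the chain into two molecules. C3-N4 rises to a double bond, C5-C7 rises to a double bond, and N2-C5 drops to a single bond. The six atoms H4, N4, C3, C7, C5 and N2 can close up into a ring, and everything that changes lies on that ring.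

From this the forecaster reasoned that the hydrogen shift and the carbon-carbon cleavage would be one pericyclic motion with no intermediate. It reasoned that the lone pair on N4 could push toward C3 as the bond to C7 stretched, and that the bond from nitrogen to hydrogen should be easier to give up than one from carbon to hydrogen. The forecaster concluded that the barrier would be easier than in the all-carbon relative, yet it still expected a demanding cleavage of a sigma bond. The forecaster argued that trading the sigma bond, the bond to hydrogen and the imine pi bond for two pi bonds and a new bond to hydrogen should cost energy overall. On the usual link between an energy cost and the place of the saddle point, it expected a late transition state. In that geometry the carbon-carbon bond should be well stretched, and the new bond from N2 to H4 was expected to be largely made.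

Now to the optimised structures, starting with the hydrogen. The optimised starting structure has an N4-H4 distance of 1.02 Å at the reactant end of the path. At the saddle point the hydrogen sits between the two nitrogens, with an N4-H4 distance of 1.29 Å at the transition state on the side it leaves and an N2-H4 distance of 1.28 Å on the side it goes to. For the arriving side, the forecast of 1.25 Å for N2-H4 came out 0.03 Å too short, which counts as a hit.

The carbon-carbon bond is the other thing to look at. The calculation starts from a C3-C7 distance of 1.56 Å at the reactant end of the path and arrives at a C3-C7 distance of 2.24 Å at the transition state. The forecast of 2.20 Å for C3-C7 came out 0.04 Å too short, which counts as a hit.

Lengths alone do not say how much of a bond is left, and bond orders are the tool for that; the bond orders are of Wiberg's kind, in the IAO basis and the charges are IAO charges, at B3LYP-D3(BJ)/def2-SVP. The hydrogen is held by a bond order of 0.44 for N4-H4 at the transition state and a bond order of 0.46 for N2-H4. The cleaving link keeps a bond order of 0.38 for C3-C7. Around the rest of the ring the computed values are a bond order of 1.49 for C3-N4, a bond order of 1.42 for C5-C7 and a bond order of 1.45 for N2-C5. Expressed as progress, on average the three forming and breaking bonds stand at 56% of their change in bond order, and the ring as a whole shows a synchronicity of 0.97 at the transition state. Concerning where the saddle point lies along the path: the blind forecast that the transition state would be late does not hold: this is a central transition state.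

What remains is the height of the climb. A word on conventions: unless something else is named, an energy here is an electronic energy at M06-2X/def2-TZVP on geometries from B3LYP-D3(BJ)/def2-SVP in the gas phase, and a barrier is counted from the minimum at the reactant end of the path. The two fragments, still side by side, give a reaction energy in electronic energy between the minima at the two ends of the path at M06-2X/def2-TZVP//B3LYP-D3(BJ)/def2-SVP in the gas phase that comes to 14.2 kcal/mol. To get there the molecule has to pass a 41.3 kcal/mol barrier in electronic energy above the minimum at the reactant end of the path at M06-2X/def2-TZVP//B3LYP-D3(BJ)/def2-SVP in the gas phase. As to that height, the blind forecast of 40.0 kcal/mol for the barrier in electronic energy above the minimum at the reactant end of the path at M06-2X/def2-TZVP//B3LYP-D3(BJ)/def2-SVP in the gas phase came out 1.3 kcal/mol too low, which counts as a hit.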